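In `C=[CH:5][NH:7][C:9](=C)[OH:3]>>C=[CH:5][OH:3].C=[C:9]=[NH:7]` one bond has to be made, C5-O3, and two have to be broken, N7-C5 and C9-O3. Steps of two public data sets, computed anew, with the same pattern of forming, breaking and order-changing bonds between the same elements make up its class. The bond N7-C9 rises to a double bond. The reactant `C=[CH:5][NH:7][C:9](=C)[OH:3]` is an open-chain molecule of six heavy atoms, and N7 stands at its middle, carrying one hydrogen and a carbon arm on each side. On one side is C5, which bears one hydrogen and a double bond to a methylene end, making up a vinyl group on N7. On the other side is C9, which bears no hydrogen: its three neighbours are N7, O3 and a methylene carbon joined to it by a double bond. O3 is the oxygen of a hydroxyl group, with C9 as its one carbon neighbour. As drawn, C5 and O3 are unbonded in the reactant, and the path between them runs through N7 and C9. At the saddle point the reacting atoms C5, N7, C9 and O3 form a ring of four atoms. One neutral molecule enters the step and two neutral molecules leave it. The first product, `C=[CH:5][OH:3]`, is vinyl alcohol, where C5 bears the hydroxyl group in place of N7. The second, `C=[C:9]=[NH:7]`, is a ketenimine, where C9 bears two double bonds, one to N7 and one to the methylene carbon, and N7 carries its hydrogen. On geometries from B3LYP-D3(BJ)/def2-SVP throughout: electronic energies in the gas phase, with barriers from the minimum at the reactant end of the path. At M06-2X/def2-TZVP this step's barrier is 93.0 kcal/mol, at ωB97M-V/def2-TZVP 90.8 kcal/mol: a move by -2.2 kcal/mol. Of its class 143 steps are computed alike: for them that move has a median of -3.2 kcal/mol, and eight of ten lie between -3.8 kcal/mol and -2.0 kcal/mol: this step lies inside that span. A next step of this class computed alike: its barrier at M06-2X/def2-TZVP plus the class's median, give or take 1.2 kcal/mol, is what to expect at ωB97M-V/def2-TZVP: it held in eight of ten or more of these steps. This step's own sum, 89.8 kcal/mol, misses its barrier at ωB97M-V/def2-TZVP by 1.0 kcal/mol: within the allowance; without the median added the miss is 2.2 kcal/mol; this step is itself among the 143 steps counted.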